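I start with the drawing. `[H]/[O+]=[C-:2]/[C:6]1=[CH:3][CH2:8]1` has a hydroxyl-bearing carbon, C2, drawn with a negative formal charge next to a positively charged oxygen. C2 hangs on C6. C6 sits in a three-membered ring with C3 and C8. C6 and C3 share the ring's double bond. C8 is the methylene corner, bonded to both.

Now the product, `O[C:2]#[C:6][CH:3]=[CH2:8]`. The ring is gone. I have an open chain: oxygen, C2, C6, C3, C8. So one ring bond has to go. It is C8-C6 that breaks. I commit to that. What comes with it? C2-C6 is drawn single in the reactant and triple in the product. C3-C6 drops to a single bond. C3-C8 rises to a double bond. The hydroxyl group stays on C2 throughout, and the bond between its oxygen and C2, drawn double in the reactant, drops to a single bond. No new bond between atoms is drawn.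

At the saddle point, C6, C3 and C8 are the ring of reacting atoms. C2 stands outside that ring, and the changing bond to it lies outside too.

I need an energy scale now. My convention: what follows is electronic energy at B3LYP-D3(BJ)/def2-SVP in the gas phase wherever nothing else is named, with each barrier counted from the minimum at the reactant end of the path.

How high is the barrier for opening this ring? At the geometry's own level I find a barrier of 5.4 kcal/mol in electronic energy above the minimum at the reactant end of the path at B3LYP-D3(BJ)/def2-SVP in the gas phase. And where does the open chain end up? The path ends with a reaction energy of -52.2 kcal/mol in electronic energy between the minima at the two ends of the path at B3LYP-D3(BJ)/def2-SVP in the gas phase.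

Next question: what does the dispersion term contribute here? Leaving it out, a single point has a barrier of 5.3 kcal/mol in electronic energy above the minimum at the reactant end of the path at B3LYP/def2-SVP//B3LYP-D3(BJ)/def2-SVP in the gas phase. As for the term itself, at B3LYP-D3(BJ)/def2-SVP, in electronic energy, the D3(BJ) dispersion term moves the barrier, counted from the minimum at the reactant end of the path, by 0.1 kcal/mol, which counts as about the same. The same single points yield a reaction energy of -52.4 kcal/mol in electronic energy between the minima at the two ends of the path at B3LYP/def2-SVP//B3LYP-D3(BJ)/def2-SVP in the gas phase.

Then the remaining level. What does it make of the same saddle point? The calculation gives a barrier of 8.9 kcal/mol in electronic energy above the minimum at the reactant end of the path at M06-2X/def2-TZVP//B3LYP-D3(BJ)/def2-SVP in the gas phase. For the ends of the path I get a reaction energy of -51.4 kcal/mol in electronic energy between the minima at the two ends of the path at M06-2X/def2-TZVP//B3LYP-D3(BJ)/def2-SVP in the gas phase. Set against the geometry's own level, going from B3LYP-D3(BJ)/def2-SVP to M06-2X/def2-TZVP//B3LYP-D3(BJ)/def2-SVP, in electronic energy in the gas phase, raises the barrier, counted from the minimum at the reactant end of the path, by 3.5 kcal/mol.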